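`CC(=O)[C:4]#[N+:9][S-:6].FC(F)(F)Oc1ccc([C:7]#[N:8])cc1`

Read from the drawing, the reacting atoms carry these groups: on one side an acetyl group stands on C4, its carbonyl carbon being the direct neighbour, and on the other an aryl ring stands on C7, with a trifluoromethoxy group at the position para to it. The reaction as drawn is `CC(=O)[C:4]#[N+:9][S-:6].FC(F)(F)Oc1ccc([C:7]#[N:8])cc1>>CC(=O)[c:4]1[n:9][s:6][c:7](-c2ccc(OC(F)(F)F)cc2)[n:8]1`. As drawn, from left to right, this step is a 1,3-dipolar cycloaddition of a nitrile sulfide to a cyano group.

The nitrile sulfide `CC(=O)[C:4]#[N+:9][S-:6]` is a chain of three atoms, C4, N9 and S6, with a triple bond from C4 to N9, a formal positive charge on N9 and a formal negative charge on S6. Its partner `[N:8]#[C:7]c1ccc(OC(F)(F)F)cc1` is an aryl nitrile, whose cyano group holds a triple bond between C7 and N8 and carries no formal charge. The product `CC(=O)c1nsc(-c2ccc(OC(F)(F)F)cc2)n1` is one molecule with no formal charges, a thiadiazole: a five-membered ring of two carbons, two nitrogens and one sulfur.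

Two bonds are new on the product side. C4-N8 forms between the carbon end of the chain and the cyano nitrogen, and S6-C7 forms between the sulfur end of the chain and the cyano carbon. No atom pair bonded on the left is parted on the right. Gone from the product side are the two triple bonds: C4-N9 and N8-C7 are each drawn there as a bond of the ring.

In this class two molecules become one; both reaction energies are differences between the separate, relaxed molecules of the two sides, product side less reactant side; everything here is at B3LYP-D3(BJ)/def2-SVP in the gas phase, the geometries and harmonic frequencies too; 298.15 K, every species an ideal gas at 1 atm. The electronic reaction energy of this step, -55.1 kcal/mol, becomes -36.6 kcal/mol in free energy: the correction amounts to +18.5 kcal/mol. Two molecules end as one, so free motion has turned into vibration: the entropy term alone comes to +16.1 kcal/mol; zero-point energy and thermal enthalpy make up the other +2.4 kcal/mol of the correction. Leaving the class aside and counting all 22,021 computed steps in which two molecules become one, none larger than 28 non-hydrogen atoms, the middle one of the corrections is +18.1 kcal/mol; four in five stay between +16.1 kcal/mol and +19.7 kcal/mol; so a step of no known class is estimated by its electronic reaction energy plus 18.1 kcal/mol, with 2.0 kcal/mol as the margin. That margin comes from the classes counted, most of them cycloadditions, and does not hold for every class: many steps that join two molecules add only about 15 kcal/mol. Among 61 counted steps of this class the median correction is +17.4 kcal/mol; +16.4 kcal/mol to +18.3 kcal/mol holds four in five; the step told here stands over that range. To estimate the reaction energy in free energy of a further step of this class, add 17.4 kcal/mol to its electronic reaction energy and allow 1.0 kcal/mol, as far as that range reaches from the median; the two margins come from how far the corrections scatter; the error of the level itself is in neither. Here the rule by the count of molecules yields -37.0 kcal/mol and the calculation -36.6 kcal/mol: a gap of 0.4 kcal/mol, inside that rule's margin of 2.0 kcal/mol. The class's rule on this step: -55.1 kcal/mol plus 17.4 kcal/mol gives -37.7 kcal/mol, 1.1 kcal/mol from the computed -36.6 kcal/mol, outside the class's margin of 1.0 kcal/mol; the nearer estimate is the coarser one.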